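`C[N:2]([C:9](N)=O)[CH:4](C)C`

N2-H4 has to form and C4-H4 has to break: what does the step `C[N:2]([C:9](N)=O)[CH:4](C)C>>C[N@H+:2]([C:9](N)=O)[C-:4](C)C` do at N2 and C4? In this step a hydrogen-nitrogen bond forms and a carbon-hydrogen bond breaks; the steps of its class, steps that start from one molecule, taken from two public data sets and computed anew, all share this pattern of bonds between the same elements. Of a structure only the changing bonds, and which of them have an atom in common, decide on membership; 9 non-hydrogen atoms is the largest member's size.

The reactant is a single neutral urea. Its carbonyl carbon C9 bears a doubly bonded oxygen, an unsubstituted amino group and N2. N2 is a tertiary nitrogen with no formal charge: its three bonds run to C9, to a methyl group and to C4. C4 is the central carbon of an isopropyl group, and its four bonds run to two methyl groups, to N2 and to the hydrogen H4. H4 is the one atom that the two changing bonds share. The atoms at their other ends, N2 and C4, are directly bonded to each other, so the hydrogen ends up on the neighbouring atom of the carbon that held it. The product holds the new N2-H4 bond. N2 now bears four different substituents and a formal positive charge, and it is drawn as a stereocentre. C4 now bears three bonds, a lone pair and a formal negative charge. The two opposite charges stand on directly bonded atoms, and the molecule as a whole is neutral.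

The two barriers told here count from the minimum at the reactant end of the path; in this class one molecule passes through the saddle point; all at B3LYP-D3(BJ)/def2-SVP in the gas phase, the geometries and harmonic frequencies too. No vibration is ever at rest; what all of them keep at absolute zero is the zero-point energy, and its change enters the barrier. The electronic barrier of this step, 89.3 kcal/mol, becomes 85.1 kcal/mol with zero-point energy: the correction amounts to -4.2 kcal/mol. 197 steps of the class are counted: their median correction is -3.7 kcal/mol, and four of five run from -4.3 kcal/mol to -3.2 kcal/mol; this step's correction lies inside that range. The rule to carry over: electronic barrier less 3.7 kcal/mol gives the barrier with zero-point energy, within 0.6 kcal/mol for at least four in five counted steps. For this step the median correction gives 85.6 kcal/mol, the computed barrier 85.1 kcal/mol: a gap of 0.5 kcal/mol, inside the margin.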